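Look at what sits on the reacting atoms in this reaction, as drawn: `C/[N+:9]([CH2-:6])=[CH:5]\[C:1](C)=O.c1cc([C:2]#[CH:7])co1>>C[N:9]1[CH2:6][C:2](c2ccoc2)=[CH:7][C@H:5]1[C:1](C)=O`. You have two partners, and each brings two reacting carbons. On the left stands `[CH2-:6]/[N+:9](C)=[CH:5]/[C:1](C)=O`. Its nitrogen, N9, carries a methyl group and a formal positive charge, and it has a reacting carbon on either side. C6 is a bare methylene end with the formal negative charge, joined to N9 by a single bond. C5 is joined to N9 by a double bond, and it bears one hydrogen and an acetyl group, attached through the carbonyl carbon C1. You can see that the two ends of this partner differ: one carries only hydrogens, the other has a carbonyl group next door. On the right stands `[CH:7]#[C:2]c1ccoc1`. Its triple bond runs between C2 and C7. C2 bears a furan ring, and C7 bears a single hydrogen. Here too the two ends differ.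

As drawn, from left to right, this step is a 1,3-dipolar cycloaddition of an azomethine ylide to an alkyne.

Now read the right-hand side of the drawing. Two bonds form, C5-C7 and C6-C2. C7-C2 is drawn there as a double bond, with the furan ring on C2 and a hydrogen on C7, and C5-N9 has dropped from a double to a single bond. The acetyl group stays on C5, and the methyl group stays on N9. The product, `CC(=O)[C@@H]1C=C(c2ccoc2)CN1C`, holds a five-membered ring.

The energies lie beyond the drawing, and the calculation takes over here. For the numbers that come next, unless something else is named, barriers are counted from the complex of the two partners and given in electronic energy, in the gas phase, at B3LYP-D3(BJ)/def2-SVP. The charges are IAO charges and the bond orders are of Wiberg's kind, in the IAO basis. In the calculation, the path runs in one stage.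

Put your eye on C5-C7 and C6-C2 along that path. 3% into the stretch of the path in which the bonds change, the electronic energy at B3LYP-D3(BJ)/def2-SVP in the gas phase stands at 5.5 kcal/mol above the complex of the two partners; C5-C7 is 2.74 Å long (bond order 0.06), C6-C2 is 2.82 Å long (0.05).

Where does the transition state lie? 36% of the stretch of the path in which the bonds change lies before the transition state. The two forming bonds have made 25% of their change in bond order at the transition state, on average: by that measure (under 40% early, over 60% late) it is early; where it lies on the way, in per cent of the stretch, is another measure.

How high does it stand? You get a barrier that comes to 10.2 kcal/mol in electronic energy above the complex of the two partners at B3LYP-D3(BJ)/def2-SVP in the gas phase. Right beside it stands a barrier that comes to 10.7 kcal/mol in electronic energy above the complex of the two partners at ωB97M-V/def2-TZVP//B3LYP-D3(BJ)/def2-SVP in the gas phase.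

Back to C5-C7 and C6-C2: 36% into the stretch of the path in which the bonds change, the electronic energy at B3LYP-D3(BJ)/def2-SVP in the gas phase stands at 10.2 kcal/mol above the complex of the two partners; C5-C7 is 2.40 Å long (bond order 0.24), C6-C2 is 2.36 Å long (0.25). From the point at 36% of that stretch the energy has 71.4 kcal/mol yet to fall to the minimum at the product end of the path. The calculation gives a -61.2 kcal/mol reaction energy in electronic energy between the minima at the two ends of the path at B3LYP-D3(BJ)/def2-SVP in the gas phase.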